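Five atoms form the ring in which the bonds change, and the labels on the reaction as drawn show which ones: `C[C:9](C)=[N+:8]=[N-:7].Clc1cccc(C[C:2]#[CH:4])c1>>C[C:9]1(C)[N:8]=[N:7][C:2](Cc2cccc(Cl)c2)=[CH:4]1`. The step drawn here, read from left to right, is a 1,3-dipolar cycloaddition of a diazo compound to an alkyne. The ring atoms are C9, N8 and N7 from one partner and C2 and C4 from the other. On the left, `C[C:9](C)=[N+:8]=[N-:7]` has two methyl groups on C9, and its chain runs from C9 through N8 to N7. Its partner, `[CH:4]#[C:2]Cc1cccc(Cl)c1`, is a terminal alkyne: C4 carries the hydrogen, and C2 carries the methylene group that links it to the chlorinated benzene ring. On the right stands `C[C:9]1(C)[CH:4]=[C:2](Cc2cccc(Cl)c2)[N:7]=[N:8]1`, a five-membered ring with both methyl groups on one carbon. The chlorinated benzene ring stays outside that ring. Two bonds form, C9-C4 and N7-C2. C9 pairs with C4, the carbon bearing the hydrogen, and N7 pairs with C2, the carbon bearing the methylene group. C9-N8 drops to a single bond, and C4-C2 drops to a double bond. The two ends of the chain, C9 and N7, are each bonded to an alkyne carbon in the drawn ring, and N8 stays between them.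

Now to the energies: the setting, unless another is named: electronic energy, B3LYP-D3(BJ)/def2-SVP, the gas phase, with a barrier measured from the complex of the two partners. For the bonds, the charges are IAO charges and the bond orders are of Wiberg's kind, in the IAO basis. Where on the path does the transition state lie? The transition state lies at 30% of the stretch of the path in which the bonds change. How high is the climb to it? The calculation finds a barrier that comes to 18.2 kcal/mol in electronic energy above the complex of the two partners at B3LYP-D3(BJ)/def2-SVP in the gas phase. Beside it stands a barrier that comes to 18.9 kcal/mol in electronic energy above the complex of the two partners at ωB97M-V/def2-TZVP//B3LYP-D3(BJ)/def2-SVP in the gas phase. How far have the two forming bonds come at that point? The two forming bonds have made 25% of their change in bond order at the transition state, on average: by that measure (under 40% early, over 60% late) it is early; where it lies on the way, in per cent of the stretch, is another measure. The path runs in one stage.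

The bonds to watch from here are C9-C4 and N7-C2. 51% of the way along the stretch of the path in which the bonds change, the electronic energy at B3LYP-D3(BJ)/def2-SVP in the gas phase lies 10.8 kcal/mol above the complex of the two partners; C9-C4 measures 1.98 Å (bond order 0.61), N7-C2 measures 2.16 Å (0.48). The same two pairs of atoms, C9 with C4 and N7 with C2, are the ones to read again. 98% of the way along that stretch, the energy lies at -38.7 kcal/mol; C9-C4 measures 1.55 Å (bond order 0.98), N7-C2 measures 1.57 Å (0.97). From the point at 98% of that stretch the energy has 8.4 kcal/mol yet to fall to the minimum at the product end of the path. The step has a reaction energy that comes to -47.1 kcal/mol in electronic energy between the minima at the two ends of the path at B3LYP-D3(BJ)/def2-SVP in the gas phase.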